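What sits on the reacting atoms? The step as drawn is `CC(C)[C:7]#[N+:6][O-:2].[CH:8]#[CH:3]>>CC(C)[c:7]1[n:6][o:2][cH:3][cH:8]1`. C7 carries an isopropyl group and a triple bond to N6, which bears a formal positive charge. O2 hangs on N6 with a formal negative charge. C3 and C8 each carry one hydrogen. As drawn, from left to right, this step is a 1,3-dipolar cycloaddition of a nitrile oxide to an alkyne. What must change? Two bonds form, C7-C8 and O2-C3. The product `CC(C)c1ccon1` holds a ring of five atoms.

What should the climb cost? The forecaster reasoned that neither partner carried a strong withdrawing or donating group. It judged the nitrile oxide a fairly reactive dipole but the alkyne a poor partner. The forecaster reasoned that the isopropyl group on C7 should add a minimal penalty on the approach to C8. The forecaster concluded that the barrier should stand moderately above that of an activated partner.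

What should the step release? The forecaster reasoned that two pi bonds would be traded for two sigma bonds. It expected the triple bond and the charge-separated dipole to be consumed, and it expected the new ring to gain a stabilisation of its own. The forecaster concluded that the step should be strongly downhill.

What does any energy here refer to? For the whole account, unless the sentence names something else, read every energy as electronic energy at ωB97M-V/def2-TZVP on geometries from B3LYP-D3(BJ)/def2-SVP in the gas phase and every barrier as measured from the separated molecules.

How high does the saddle point stand? The calculation arrives at a barrier that comes to 14.0 kcal/mol in electronic energy above the separated molecules at ωB97M-V/def2-TZVP//B3LYP-D3(BJ)/def2-SVP in the gas phase. The blind forecast of 13.5 kcal/mol for the barrier in electronic energy above the separated molecules at ωB97M-V/def2-TZVP//B3LYP-D3(BJ)/def2-SVP in the gas phase turned out 0.5 kcal/mol too low, which counts as a hit.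

How much of that figure belongs to the chosen method? Set side by side, keeping the structures of the saddle point and of the minima on both sides as B3LYP-D3(BJ)/def2-SVP gave them, the barrier in electronic energy above the separated molecules in the gas phase is 9.8 kcal/mol at B3LYP-D3(BJ)/def2-SVP, 13.3 kcal/mol at M06-2X/6-31G(d), 13.4 kcal/mol at ωB97X-D/def2-SVP, 15.6 kcal/mol at ωB97X-D/def2-TZVP and 14.0 kcal/mol at ωB97M-V/def2-TZVP.

What does each change amount to, counted from the level that supplied the geometries? The first comparison runs like this: going from B3LYP-D3(BJ)/def2-SVP to M06-2X/6-31G(d)//B3LYP-D3(BJ)/def2-SVP, in electronic energy in the gas phase, raises the barrier, counted from the separated molecules, by 3.5 kcal/mol. Next, going from B3LYP-D3(BJ)/def2-SVP to ωB97X-D/def2-SVP//B3LYP-D3(BJ)/def2-SVP, in electronic energy in the gas phase, raises the barrier, counted from the separated molecules, by 3.6 kcal/mol. With the wider basis set, going from B3LYP-D3(BJ)/def2-SVP to ωB97X-D/def2-TZVP//B3LYP-D3(BJ)/def2-SVP, in electronic energy in the gas phase, raises the barrier, counted from the separated molecules, by 5.8 kcal/mol.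

And what do the surroundings do to the barrier? Taking one continuum treatment, going from the gas phase to a conductor-like polarizable continuum model of acetonitrile at B3LYP-D3(BJ)/def2-SVP, in electronic energy, raises the barrier, counted from the separated molecules, by 1.8 kcal/mol. A second treatment of the same solvent tells us that going from the gas phase to the SMD (solvation model based on density) continuum model of acetonitrile at B3LYP-D3(BJ)/def2-SVP, in electronic energy, raises the barrier, counted from the separated molecules, by 1.2 kcal/mol. Turning to another solvent, going from the gas phase to the SMD (solvation model based on density) continuum model of toluene at B3LYP-D3(BJ)/def2-SVP, in electronic energy, moves the barrier, counted from the separated molecules, by 1.0 kcal/mol: the two values count as about the same.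

Where does the step lead? The path ends with a reaction energy that comes to -80.4 kcal/mol in electronic energy between the minima at the two ends of the path at ωB97M-V/def2-TZVP//B3LYP-D3(BJ)/def2-SVP in the gas phase. The geometry's own level returns a reaction energy that comes to -77.0 kcal/mol in electronic energy between the minima at the two ends of the path at B3LYP-D3(BJ)/def2-SVP in the gas phase. The two sides, taken apart, show a reaction energy that comes to -84.9 kcal/mol in electronic energy between the separate, relaxed molecules of the two sides at ωB97M-V/def2-TZVP//B3LYP-D3(BJ)/def2-SVP in the gas phase. The blind forecast of -68.0 kcal/mol for the reaction energy in electronic energy between the separate, relaxed molecules of the two sides at ωB97M-V/def2-TZVP//B3LYP-D3(BJ)/def2-SVP in the gas phase turned out 16.9 kcal/mol too high.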